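Which bonds are made and broken in the step `C1CC1[NH2+:8][BH3-:7].C1CC1[N:1]=[CH2:3]>>C1CC1[NH:8][BH2:7].C1CC1[NH:1][CH3:3]`, and what barrier does the calculation give for it?

The step drawn here, read from left to right, is a transfer of two hydrogens from an amine borane to an imine.

Four bonds have to be made or broken: H8-N1 and H7-C3 form, while H8-N8 and B7-H7 break. The amine borane has N8 bonded to B7. N8 carries a cyclopropyl group, H8 and a further hydrogen, with a formal positive charge; B7 carries H7 and two further hydrogens, with a formal negative charge. The imine has a cyclopropyl group on N1, and N1 is double-bonded to C3, a methylene end with two hydrogens. H8 passes from N8 to the imine nitrogen N1, and H7 passes from B7 to the imine carbon C3. C3-N1 drops to a single bond. In the neutral amine formed, C3 is a methyl carbon on N1, and N1 holds the former H8 and the cyclopropyl group. In the other product, N8 holds the cyclopropyl group, one hydrogen and B7, while B7 holds two hydrogens, with no formal charge on either atom.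

One level serves throughout, B3LYP-D3(BJ)/def2-SVP, and the energies are electronic; the geometries are those optimised in the gas phase, and a solvent model enters by single-point energies on them; a barrier is counted from the separated molecules. This step's barrier stands at 5.6 kcal/mol in the gas phase and at 12.9 kcal/mol in a conductor-like polarizable continuum model of acetonitrile: a change of +7.3 kcal/mol. Among the steps counted for the class, 117 in all, the shifts centre on a median of +9.4 kcal/mol, with eight of ten inside +6.9 kcal/mol to +11.1 kcal/mol; this step, itself counted, lies within that span. Where a further step of this class comes in, the estimate of the barrier in the conductor-like model of acetonitrile is the value in the gas phase plus 9.4 kcal/mol, in most cases within 2.5 kcal/mol, the span's greatest distance from the median; the margin is as wide as the shift scatters in the class and says nothing of a model's accuracy. Carried out on this step, the rule gives 5.6 kcal/mol plus 9.4 kcal/mol, that is 15.0 kcal/mol; computed in the conductor-like model of acetonitrile, the barrier is 12.9 kcal/mol; the gap, 2.1 kcal/mol, lies inside the margin; without the 9.4 kcal/mol of the rule the gap is 7.3 kcal/mol.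

How often such an estimate holds was counted on some computed cases of the class; for further cases it may hold less often.

On the same geometries the more reliable ωB97M-V/def2-TZVP gives this step a gas-phase barrier of 13.2 kcal/mol.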